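Which bonds have to be made and which broken in `CC[C:2]#[N+:1][CH2-:3].C1CC1[CH:8]=[CH2:9]>>CC[C:2]1=[N:1][CH2:3][CH2:9][C@H:8]1C1CC1`? Reading the two sides atom by atom, two new bonds form, C2-C8 and C3-C9, and none is drawn as breaking. C8-C9 drops to a single bond, and N1-C2 drops from a triple to a double bond. The ethyl group stays on C2, and the three-membered ring stays on C8. The product `CCC1=NCC[C@H]1C1CC1` carries a new five-membered ring that holds one nitrogen. The step drawn here, read from left to right, is a 1,3-dipolar cycloaddition of a nitrile ylide to an alkene.

A sceptic who hears "the barrier" of this step asks what exactly is meant. Which kind of energy is it? Counted from which zero? At which level of theory, and in which medium? Each of these has to be pinned down before a figure means anything, and one and the same saddle point stands behind every answer. One convention comes first: unless the sentence names something else, read every energy as electronic energy at ωB97M-V/def2-TZVP on geometries from B3LYP-D3(BJ)/def2-SVP in the gas phase and every barrier as measured from the separated molecules. Under that convention the calculation gives a barrier of 6.7 kcal/mol in electronic energy above the separated molecules at ωB97M-V/def2-TZVP//B3LYP-D3(BJ)/def2-SVP in the gas phase.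

Is a bare electronic energy the quantity to quote? It holds no vibrations. Once they enter, the step has a barrier of 7.8 kcal/mol in electronic energy with zero-point energy above the separated molecules at ωB97M-V/def2-TZVP//B3LYP-D3(BJ)/def2-SVP in the gas phase. The barrier, counted from the separated molecules, rises by 1.1 kcal/mol when electronic energy with zero-point energy takes the place of electronic energy at B3LYP-D3(BJ)/def2-SVP in the gas phase.

Next in line is the enthalpy. The enthalpy of activation is the difference in enthalpy between the saddle point and the separated molecules, with zero-point and thermal terms included in both. For this step that quantity comes to a barrier of 7.4 kcal/mol in enthalpy above the separated molecules at ωB97M-V/def2-TZVP//B3LYP-D3(BJ)/def2-SVP in the gas phase.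

What becomes of the figure in free energy? The harmonic treatment yields a barrier of 19.9 kcal/mol in free energy (harmonic, 1 atm) above the separated molecules at ωB97M-V/def2-TZVP//B3LYP-D3(BJ)/def2-SVP in the gas phase. The barrier, counted from the separated molecules, rises by 13.2 kcal/mol when free energy (harmonic, 1 atm) takes the place of electronic energy at B3LYP-D3(BJ)/def2-SVP in the gas phase. And if the low modes are handled after Grimme? That treatment yields a barrier of 20.7 kcal/mol in free energy (low modes after Grimme, 1 atm) above the separated molecules at ωB97M-V/def2-TZVP//B3LYP-D3(BJ)/def2-SVP in the gas phase.

One further choice is open, the standard state. With the other standard state the harmonic treatment stands at a barrier of 18.0 kcal/mol in free energy (harmonic, 1 M) above the separated molecules at ωB97M-V/def2-TZVP//B3LYP-D3(BJ)/def2-SVP in the gas phase. The Grimme treatment then stands at a barrier of 18.8 kcal/mol in free energy (low modes after Grimme, 1 M) above the separated molecules at ωB97M-V/def2-TZVP//B3LYP-D3(BJ)/def2-SVP in the gas phase.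

Now the level of theory: what do other levels give on the very same geometries? With the saddle point and the minima on both sides kept as optimised at B3LYP-D3(BJ)/def2-SVP, the barrier in electronic energy above the separated molecules in the gas phase comes to 4.1 kcal/mol at B3LYP-D3(BJ)/def2-SVP, 9.9 kcal/mol at B3LYP/6-31G(d), 3.1 kcal/mol at PBE0-D3(BJ)/def2-SVP and 6.7 kcal/mol at ωB97M-V/def2-TZVP. From B3LYP-D3(BJ)/def2-SVP to B3LYP/6-31G(d)//B3LYP-D3(BJ)/def2-SVP the barrier, counted from the separated molecules, rises by 5.8 kcal/mol; both barriers are in electronic energy in the gas phase.

What remains is a question: what do the surroundings of the reacting pair do to the barrier? At B3LYP-D3(BJ)/def2-SVP, in electronic energy, a conductor-like polarizable continuum model of toluene in place of the gas phase raises the barrier, counted from the separated molecules, by 1.2 kcal/mol, and at B3LYP-D3(BJ)/def2-SVP, in electronic energy, the SMD (solvation model based on density) continuum model of toluene in place of the gas phase raises the barrier, counted from the separated molecules, by 1.7 kcal/mol. The second solvent comes next: at B3LYP-D3(BJ)/def2-SVP, in electronic energy, a conductor-like polarizable continuum model of acetonitrile in place of the gas phase raises the barrier, counted from the separated molecules, by 2.0 kcal/mol, and at B3LYP-D3(BJ)/def2-SVP, in electronic energy, the SMD (solvation model based on density) continuum model of acetonitrile in place of the gas phase raises the barrier, counted from the separated molecules, by 2.3 kcal/mol.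

Where does the step end up, once past the saddle point? The path shows a -65.2 kcal/mol reaction energy in electronic energy between the minima at the two ends of the path at B3LYP-D3(BJ)/def2-SVP in the gas phase. The step has a -73.2 kcal/mol reaction energy in electronic energy between the minima at the two ends of the path at ωB97M-V/def2-TZVP//B3LYP-D3(BJ)/def2-SVP in the gas phase.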